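The question is how high the barrier of the step `COC(=O)[C@@:6]12[C@@H](C(F)(F)C(F)(F)F)C[C@@H:5]([CH:3]=[CH:7]1)[O:8][C:1]2=O>>COC(=O)[C:6]1=[CH:7][CH:3]=[CH:5]C[C@@H]1C(F)(F)C(F)(F)F.O=[C:1]=[O:8]` stands and what its transition state looks like.

The forecaster could see the structures, the bonds that change, the level, the medium and what was asked; it could see no number of the calculation. The reactant is bicyclic, a six-membered carbocycle spanned by a lactone bridge. C6 is a quaternary carbon. It is bonded to C7, to the lactone carbonyl carbon C1, to the carbon of the ester group and to the ring carbon that bears the pentafluoroethyl group. From that carbon a methylene group leads on to the bridgehead C5, which holds the lactone oxygen O8. C1 is joined to O8, so the bridge C1 and O8 links C6 with C5. The double bond of the reactant lies between C3 and C7, with C3 attached to C5 and C7 attached to C6.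

As drawn, from left to right, this step is a retro-Diels-Alder loss of carbon dioxide from the bicyclic adduct of a 2-pyrone and an alkene.

Two bonds break, C6-C1 and C5-O8. As drawn, C6-C7 and C3-C5 each rise to a double bond, C7-C3 drops to a single bond, and O8-C1 rises to a double bond in the carbon dioxide that leaves.

The forecaster expected a barrier typical of the thermal extrusion of carbon dioxide from such lactones. From the relief of the bicyclic framework and the stability of carbon dioxide the forecaster inferred a strongly exothermic step. It concluded that the saddle point should be central. The forecaster reasoned that the ester group on C6 could delocalize electron density or radical character once C6-C1 began to loosen, and that C6-C1 would therefore stretch further than C5-O8.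

Now the energies. For these, barriers are counted from the reactant at its lowest located minimum; unless something else is named they are given in electronic energy, in the gas phase, at ωB97M-V/def2-TZVP//B3LYP-D3(BJ)/def2-SVP. The calculation gives a 35.9 kcal/mol barrier in electronic energy above the reactant at its lowest located minimum at ωB97M-V/def2-TZVP//B3LYP-D3(BJ)/def2-SVP in the gas phase. The blind forecast of 31.0 kcal/mol for the barrier in electronic energy above the reactant at its lowest located minimum at ωB97M-V/def2-TZVP//B3LYP-D3(BJ)/def2-SVP in the gas phase came out 4.9 kcal/mol too low. For the step as a whole there stands a -7.5 kcal/mol reaction energy in electronic energy between the separate, relaxed molecules of the two sides at ωB97M-V/def2-TZVP//B3LYP-D3(BJ)/def2-SVP in the gas phase.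

The geometry of the saddle point comes next. The optimised transition state is s-cis, with the oxygen of the non-reacting carbonyl group on C6 on the same side of its bond to C6 as the forming double bond C6-C7. The carbon-carbon bond that breaks starts from C6-C1 measuring 1.56 Å at the reactant end of the path and reaches C6-C1 measuring 1.91 Å at the transition state. The forecast of 2.28 Å for C6-C1 came out 0.37 Å too long. The carbon-oxygen bond that breaks starts from C5-O8 measuring 1.45 Å at the reactant end of the path and reaches C5-O8 measuring 2.06 Å at the transition state. The forecast of 2.12 Å for C5-O8 came out 0.06 Å too long, which counts as a hit. The forecaster's guess that C6-C1 would stretch further than C5-O8 does not hold.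

How far the bonds have come is a matter of electron distribution, and here by bond order is meant the Wiberg bond order in the IAO basis, by charge the IAO charge, at B3LYP-D3(BJ)/def2-SVP. At the saddle point the carbocycle shows a C6-C7 bond order of 1.23 at the transition state, a C3-C5 bond order of 1.37 and a C7-C3 bond order of 1.50. In the departing fragment the structure has an O8-C1 bond order of 1.52. The lactone oxygen appears as O8 with a charge of -0.33 e at the reactant end of the path and as O8 with a charge of -0.41 e at the transition state. For the two bonds that break, the bond order of C6-C1 at the transition state, 0.51, is larger than that of C5-O8, 0.31. Set against their whole change, C6-C1 stands at 43% of its change in bond order at the transition state, and C5-O8 stands at 65% of its change in bond order. C5-O8 is further along than C6-C1 at the transition state. In the calculation, along the path the bonds change in one stage. The two breaking bonds have made 54% of their change in bond order on average at the transition state. Concerning the place of the saddle point on the path, the blind forecast that the transition state would be central holds: the saddle point is central.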